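Which bonds have to be made and broken, by their atom labels, in `[H]/N=[C:8](/[O:5]C)[C:3](O)=[CH2:2]>>C[O:5][CH2:2][C:3](O)=[C:8]=N`? In this step, as in every member of its class, a carbon-oxygen bond forms, a carbon-oxygen bond breaks, a carbon-carbon single bond becomes a double bond and a carbon-carbon double bond becomes a single bond; the members are steps that start from one molecule, all from two public data sets and recomputed here. For the class it counts which bonds change and which of them share an atom, nothing else in the molecule; no member has more than 10 non-hydrogen atoms. You make C2-O5 and you break C8-O5. What do you see around those atoms in the reactant? It is an open chain. C8 carries O5, a single bond to C3, and a double bond to a nitrogen that bears one hydrogen. O5 carries a methyl group. C3 carries a hydroxyl group and a double bond to C2, and C2 is a methylene end with two hydrogens. How far apart are O5 and C2 as drawn? Three bonds, through C8 and C3. At the saddle point the reacting atoms O5, C8, C3 and C2 form a ring of four atoms. What happens to the carbon chain? C3-C2 drops to a single bond, and C8-C3 rises to a double bond. And what is new in the product? You now find O5 with its methyl group on C2, which sits as a methylene group between O5 and C3, while C8 bears two double bonds, one to C3 and one to the nitrogen. The geometries come from B3LYP-D3(BJ)/def2-SVP; the barriers, electronic energies in the gas phase, count from the minimum at the reactant end of the path. This step's barrier is 86.1 kcal/mol at B3LYP/def2-SVP and 85.9 kcal/mol at B3LYP-D3(BJ)/def2-SVP: it moves by -0.2 kcal/mol. Of its class 302 steps are computed alike: for them that move has a median of -0.4 kcal/mol, and eight of ten lie between -1.1 kcal/mol and +0.2 kcal/mol: this step lies inside that span. From B3LYP/def2-SVP to B3LYP-D3(BJ)/def2-SVP the class hardly moves in the median, by -0.4 kcal/mol; a next step of this class computed alike is best given the allowance: 0.7 kcal/mol around its barrier at B3LYP/def2-SVP with the median added, which held for eight of ten or more of the counted steps. Taken as it is, this step's barrier at B3LYP/def2-SVP misses the one at B3LYP-D3(BJ)/def2-SVP by 0.2 kcal/mol; with the median added it reads 85.7 kcal/mol and misses by 0.2 kcal/mol: within the allowance. This step belongs to the 302 steps counted.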